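`CC[C:8](=[O:4])[CH:10]=[C:2]=[O:6].[CH2:5]=[O:1]>>CC[C:8]1=[CH:10][C:2](=[O:6])[O:1][CH2:5][O:4]1`

`FC(F)(F)[C:8]([CH:10]=[C:2]=[O:6])=[O:4].[CH2:5]=[O:1]>>FC(F)(F)[C:8]1=[CH:10][C:2](=[O:6])[O:1][CH2:5][O:4]1`

One class holds both reactions shown: taken from left to right as drawn, either one is a [4+2] cycloaddition of an alpha-oxoketene with a carbonyl compound to a 1,3-dioxin-4-one.

The ethyl member and the trifluoromethyl member have the same partner on the left-hand side, formaldehyde, whose carbon is C5 and whose oxygen is O1. The other molecule on that side is in each case an alpha-oxoketene: the carbonyl carbon C8, double-bonded to O4, is joined to C10, which is double-bonded to C2, and C2 is double-bonded to O6. The right-hand side of each reaction is one molecule, with a six-membered ring that contains two oxygen atoms. Two bonds form, O4-C5 and C2-O1, and the ring runs from C8 through C10, C2, O1, C5 and O4 back to C8. O4-C8, C10-C2 and C5-O1 are double bonds on the left-hand side, and each drops to a single bond on the right-hand side. C8-C10, a single bond on the left-hand side, rises to a double bond. The one group that is changed stands on C8: an ethyl group in the ethyl member, a trifluoromethyl group in the trifluoromethyl member. On the left-hand side it sits on the carbonyl carbon, an atom whose bonds change; on the right-hand side it sits on that same atom, now a ring carbon between O4 and C10.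

Neither the level nor the medium changes: each number is a reaction energy at B3LYP-D3(BJ)/def2-SVP in the gas phase; a reaction energy is, for both members, the difference between the separate, relaxed molecules of the two sides, left-hand side subtracted from right-hand side; lower means more negative or less positive, and a lower member is named only where the two differ by more than 1.0 kcal/mol; the structures of reactants and products were optimised once, at B3LYP-D3(BJ)/def2-SVP, and their harmonic frequencies come from that level too; the conditions behind a free energy are an ideal gas at 1 atm for each molecule, and 298.15 K; where two molecules become one, the free motion of two is traded for vibration in one, and the entropy so lost puts the reaction energy in free energy above the electronic one. In electronic energy, -36.2 kcal/mol is computed as the reaction energy of the ethyl member, -35.2 kcal/mol as that of the trifluoromethyl member; the two differ by 1.0 kcal/mol: too close to call. In free energy the ethyl member shows a reaction energy of -16.7 kcal/mol, the trifluoromethyl member one of -15.6 kcal/mol: a difference of 1.1 kcal/mol, and the ethyl member lies lower. Subtracting the ethyl member's reaction energy from the trifluoromethyl member's gives the energy of a formal exchange: the trifluoromethyl member's reaction forwards, the ethyl member's backwards. On going from electronic energy to free energy the reaction energy of the ethyl member shifts by +19.5 kcal/mol, the one of the trifluoromethyl member by +19.6 kcal/mol: the difference goes from +1.0 kcal/mol to +1.1 kcal/mol, a change of 0.1 kcal/mol. Within the class (824 counted pairs from 468 reactions), signs aside, the median is 19.7 kcal/mol for a reaction energy's shift and 0.4 kcal/mol for a difference's change, and 0.8 kcal/mol bounds the change in eight pairs out of ten; ranking is possible in electronic energy for 551 pairs: in free energy the ranking comes out the same in 498, opposite in 3, too close to call in 50; this pair is one of the pairs counted for the class. In the case of one more pair from this class, carry the difference in electronic energy over unchanged; eight times out of ten the difference in free energy lies within 0.8 kcal/mol of that; the ranking is kept in 498 of 551 ranked pairs; one reaction energy alone shifts by 19.7 kcal/mol in the median, at least double the 0.4 kcal/mol of a difference; the accuracy of the harmonic treatment is not what these counts test. Carried over unchanged, this pair's difference would be off by 0.1 kcal/mol, within the 0.8 kcal/mol allowed; no ranking can be given in electronic energy; in free energy the ethyl member is the lower.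

How often such an estimate holds was counted on some computed cases of the class; for further cases it may hold less often.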